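The bonds to be made and broken can be read from `C[C:6]1(C)[CH:9]=[C:5](c2ccoc2)[CH:8]=[CH:7][S:3]1>>C[C:6](C)=[CH:9]/[C:5](c1ccoc1)=[CH:8]\[CH:7]=[S:3]`: S3-C6 breaks, and no new bond forms between two atoms. The ring as drawn has six atoms: S3, C6, C9, C5, C8 and C7. C6 carries two methyl groups, and C5 carries the furan ring. In the drawing, S3-C7 rises to a double bond, as do C6-C9 and C5-C8; C9-C5 drops to a single bond, as does C8-C7. The step drawn here, read from left to right, is a six-electron ring opening of a 2H-thiopyran, in which the bond from sulfur to the saturated ring carbon breaks, to an open-chain thiocarbonyl compound with a cis middle double bond.

The saddle point and the minima on both sides were optimised at B3LYP-D3(BJ)/def2-SVP in the gas phase, and every other level here is a single point on those geometries. How high is the barrier to this step at each level, and how far does the number differ from one level to the next? What does the reaction energy come to across the same levels? Read every energy as electronic energy at B3LYP-D3(BJ)/def2-SVP in the gas phase unless the sentence names something else, and every barrier as measured from the reactant at its lowest located minimum.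

The shifts come first, each counted from the level of the geometry. The next level keeps the basis set of that level. From B3LYP-D3(BJ)/def2-SVP to B3LYP/def2-SVP//B3LYP-D3(BJ)/def2-SVP the barrier, counted from the reactant at its lowest located minimum, moves by 0.0 kcal/mol, which counts as about the same; both barriers are in electronic energy in the gas phase. Another basis set comes in at the level after it. From B3LYP-D3(BJ)/def2-SVP to B3LYP/6-31G(d)//B3LYP-D3(BJ)/def2-SVP the barrier, counted from the reactant at its lowest located minimum, falls by 1.1 kcal/mol (this shift includes the effect of dropping the dispersion correction); both barriers are in electronic energy in the gas phase. Two further levels carry other functionals, each with a basis set of its own. From B3LYP-D3(BJ)/def2-SVP to M06-2X/def2-TZVP//B3LYP-D3(BJ)/def2-SVP the barrier, counted from the reactant at its lowest located minimum, rises by 7.1 kcal/mol; both barriers are in electronic energy in the gas phase. For the remaining level, from B3LYP-D3(BJ)/def2-SVP to ωB97X-D/6-311+G(d,p)//B3LYP-D3(BJ)/def2-SVP the barrier, counted from the reactant at its lowest located minimum, rises by 5.8 kcal/mol; both barriers are in electronic energy in the gas phase.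

The barriers themselves stand in the same order. Opening the ring of `CC1(C)C=C(c2ccoc2)C=CS1` takes, in the calculation, a barrier of 21.1 kcal/mol at B3LYP-D3(BJ)/def2-SVP in the gas phase, in electronic energy, above the reactant at its lowest located minimum. The single point that keeps the basis set yields a barrier of 21.1 kcal/mol at B3LYP/def2-SVP//B3LYP-D3(BJ)/def2-SVP in the gas phase, in electronic energy, above the reactant at its lowest located minimum. The next single point yields a barrier of 20.0 kcal/mol at B3LYP/6-31G(d)//B3LYP-D3(BJ)/def2-SVP in the gas phase, in electronic energy, above the reactant at its lowest located minimum. For the third single point, the computed value is a barrier of 28.2 kcal/mol at M06-2X/def2-TZVP//B3LYP-D3(BJ)/def2-SVP in the gas phase, in electronic energy, above the reactant at its lowest located minimum. The series of barriers ends with a barrier of 26.9 kcal/mol at ωB97X-D/6-311+G(d,p)//B3LYP-D3(BJ)/def2-SVP in the gas phase, in electronic energy, above the reactant at its lowest located minimum.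

Now the reaction energies, in the same order. The open chain `CC(C)=C/C(=C\C=S)c1ccoc1` comes with a reaction energy of 11.6 kcal/mol at B3LYP-D3(BJ)/def2-SVP in the gas phase, in electronic energy, between the reactant and the product, each at its lowest located minimum. The single point that keeps the basis set gives a reaction energy of 9.1 kcal/mol at B3LYP/def2-SVP//B3LYP-D3(BJ)/def2-SVP in the gas phase, in electronic energy, between the reactant and the product, each at its lowest located minimum. The next one comes to a reaction energy of 6.4 kcal/mol at B3LYP/6-31G(d)//B3LYP-D3(BJ)/def2-SVP in the gas phase, in electronic energy, between the reactant and the product, each at its lowest located minimum. Then comes a reaction energy of 14.6 kcal/mol at M06-2X/def2-TZVP//B3LYP-D3(BJ)/def2-SVP in the gas phase, in electronic energy, between the reactant and the product, each at its lowest located minimum. The series closes with a reaction energy of 12.6 kcal/mol at ωB97X-D/6-311+G(d,p)//B3LYP-D3(BJ)/def2-SVP in the gas phase, in electronic energy, between the reactant and the product, each at its lowest located minimum.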